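`C=C[C:7]#[N+:6][O-:8].CO[C:5]#[CH:1]`

The ring to watch has five atoms: at the saddle point, C7, N6, O8, C5 and C1 form the ring of reacting atoms in this step, `C=C[C:7]#[N+:6][O-:8].CO[C:5]#[CH:1]>>C=C[c:7]1[n:6][o:8][c:5](OC)[cH:1]1`. The step drawn here, read from left to right, is a 1,3-dipolar cycloaddition of a nitrile oxide to an alkyne. Take the two partners as a chemist draws them. In `C=C[C:7]#[N+:6][O-:8]`, C7 carries a vinyl group and is triple-bonded to N6, which bears the positive charge, and O8 on the end of the chain bears the negative one. In `[CH:1]#[C:5]OC`, C5 carries a methoxy group and C1 carries a hydrogen, with a triple bond between them. Two new bonds have to form: C7-C1 closes at one end and O8-C5 at the other. The product `C=C[c:7]1[cH:1][c:5](OC)[o:8][n:6]1` is a five-membered ring, with the vinyl group on C7 and the methoxy group on C5, right beside the ring oxygen O8.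

The saddle point and the minima on both sides were optimised at B3LYP-D3(BJ)/def2-SVP, and every other level here is a single point on those structures. When I see a computed barrier, I want to know what stands behind the number. How high is this barrier at the level of the geometry? How far does the number differ when only the basis set changes, when only the functional changes, and when both change?

To keep the energies straight, the level is B3LYP-D3(BJ)/def2-SVP in the gas phase, the energies are given in electronic energy and a barrier is counted from the separated molecules, unless something else is named. The shifts come first. What does a change of basis set alone do to the barrier? Set against B3LYP-D3(BJ)/def2-SVP, B3LYP-D3(BJ)/6-31G(d)//B3LYP-D3(BJ)/def2-SVP lowers the barrier, counted from the separated molecules, by 1.7 kcal/mol; both barriers are in electronic energy in the gas phase. And a change of functional on the same basis set? Set against B3LYP-D3(BJ)/def2-SVP, PBE0-D3(BJ)/def2-SVP//B3LYP-D3(BJ)/def2-SVP moves the barrier, counted from the separated molecules, by 0.6 kcal/mol: the two values count as about the same; both barriers are in electronic energy in the gas phase. Two levels remain, and each differs in functional and basis set alike. Set against B3LYP-D3(BJ)/def2-SVP, M06-2X/6-311+G(d,p)//B3LYP-D3(BJ)/def2-SVP raises the barrier, counted from the separated molecules, by 6.1 kcal/mol; both barriers are in electronic energy in the gas phase. Set against B3LYP-D3(BJ)/def2-SVP, ωB97M-V/def2-TZVP//B3LYP-D3(BJ)/def2-SVP raises the barrier, counted from the separated molecules, by 5.6 kcal/mol; both barriers are in electronic energy in the gas phase.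

Now the barriers themselves, for anyone who wants the actual figures beside the shifts. The starting point is an 8.6 kcal/mol barrier above the separated molecules, in electronic energy at B3LYP-D3(BJ)/def2-SVP in the gas phase. With the other basis set, the calculation has a 6.9 kcal/mol barrier above the separated molecules, in electronic energy at B3LYP-D3(BJ)/6-31G(d)//B3LYP-D3(BJ)/def2-SVP in the gas phase. With the other functional comes a 9.2 kcal/mol barrier above the separated molecules, in electronic energy at PBE0-D3(BJ)/def2-SVP//B3LYP-D3(BJ)/def2-SVP in the gas phase. The next entry is a 14.7 kcal/mol barrier above the separated molecules, in electronic energy at M06-2X/6-311+G(d,p)//B3LYP-D3(BJ)/def2-SVP in the gas phase. The row closes with a 14.2 kcal/mol barrier above the separated molecules, in electronic energy at ωB97M-V/def2-TZVP//B3LYP-D3(BJ)/def2-SVP in the gas phase.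

The two ends of the path get the same treatment, from the two starting molecules to the finished ring. The step starts from a reaction energy of -90.2 kcal/mol between the separate, relaxed molecules of the two sides, in electronic energy at B3LYP-D3(BJ)/def2-SVP in the gas phase. The other basis set gives a reaction energy of -94.6 kcal/mol between the separate, relaxed molecules of the two sides, in electronic energy at B3LYP-D3(BJ)/6-31G(d)//B3LYP-D3(BJ)/def2-SVP in the gas phase. Next stands a reaction energy of -97.9 kcal/mol between the separate, relaxed molecules of the two sides, in electronic energy at PBE0-D3(BJ)/def2-SVP//B3LYP-D3(BJ)/def2-SVP in the gas phase. Then comes a reaction energy of -90.8 kcal/mol between the separate, relaxed molecules of the two sides, in electronic energy at M06-2X/6-311+G(d,p)//B3LYP-D3(BJ)/def2-SVP in the gas phase. The final entry is a reaction energy of -95.0 kcal/mol between the separate, relaxed molecules of the two sides, in electronic energy at ωB97M-V/def2-TZVP//B3LYP-D3(BJ)/def2-SVP in the gas phase.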